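Here is the step: `CC1=N[C@@]1(/N=N/c1ccccc1Cl)[C:2](C)=[O:7].[IrH+:4]1<-2<-3<-4<-5(<-[NH:1](CC[O:5]1)C)<-[cH-]1[cH]2[cH]5[cH]3[cH]14>>CC1=N[C@@]1(/N=N/c1ccccc1Cl)[C@@H:2](C)[OH:7].[Ir+:4]<-1<-2<-3<-45([O:5]CC[N:1]5C)<-[cH]5[cH]4[cH-]1[cH]2[cH]35`

Begin at the chlorine on the benzene ring of the first molecule. From that ring an azo link of two nitrogens leads to a carbon of a three-membered ring, whose other members are a nitrogen and a carbon with a methyl group. The ring carbon at the azo link also carries C2, a carbonyl carbon with its own methyl group and its oxygen O7. Now cross to the second molecule and walk up to the metal. What sits on Ir4? The ligands of Ir4 at the start include cyclopentadienyl and an amino alkoxide. Look at the chelate: N1 carries a methyl group and H1, a two-carbon chain joins N1 to O5, and O5 bonds back to Ir4, closing a five-membered ring. H4 sits directly on Ir4.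

The neural network potential OrbMol v2 yielded the coordinates and energies.

Does the pair carry a charge? The whole is neutral, as the charges drawn on the metal and on its ring cancel. What kind of step is this? The step is a transfer of two hydrogens, one from iridium and one from nitrogen, to a carbonyl group. Which atoms change partners? In the drawing C2-H4 and O7-H1 form, and Ir4-H4 and N1-H1 break. Do the partners drift apart? At the start and at the end the two drawn molecules form a single complex.

Follow H4 first. Before the step Ir4-H4 is 1.58 Å, at the transition state 1.88 Å. C2-H4 runs from 1.20 Å at the saddle to 1.09 Å after the step. Now follow H1. Before the step N1-H1 is 1.02 Å, at the transition state 1.21 Å. After the step O7-H1 measures 0.97 Å. The saddle-point length of O7-H1 is left out, as the method fixes it less well. How do you picture the saddle point, then? At the saddle point the hydride lies nearer to carbon than to the metal but still bridges both, and the proton is on the move, and the angle Ir4-H4-C2 measures 154° at the transition state. What happens to the carbonyl meanwhile? O7-C2 passes from 1.22 Å before the step to 1.33 Å in the transition state and to 1.42 Å after the step. And the chelate on the metal? Ir4-N1 moves from 2.15 Å before the step to 2.08 Å in the transition state and to 1.93 Å after the step. Ir4-O5 runs from 2.05 Å through 2.00 Å in the transition structure to 1.97 Å.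

OrbMol v2 was fitted to ωB97M-V/def2-TZVPD, and a small network trained at this level on similar steps corrected the electronic energies. Zero-point energy is left out of the electronic energies, and a hydrogen moves in this step.

Gas-phase electronic energy is meant, counted from the starting form. What must you climb? You face a 19.0 kcal/mol barrier.

One arrangement and conformer of the partners was followed, and a lower one is not ruled out.

The second minimum sits 1.8 kcal/mol above the first. That leaves 17.2 kcal/mol for the reverse step.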